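`Fc1ccc([C@@H:2]([CH:1]=[CH2:8])[O:6][C:9](C(F)(F)F)=[NH:7])cc1`

N7-C8 has to be made and O6-C2 has to be broken in `Fc1ccc([C@@H:2]([CH:1]=[CH2:8])[O:6][C:9](C(F)(F)F)=[NH:7])cc1>>Fc1ccc(/[CH:2]=[CH:1]/[CH2:8][NH:7][C:9](C(F)(F)F)=[O:6])cc1`. As drawn, from left to right, this step is a [3,3]-sigmatropic rearrangement of an allylic imidate to an amide (the Overman type).

On the left stands the imidate `[CH2:8]=[CH:1][C@@H:2]([O:6][C:9](=[NH:7])C(F)(F)F)c1ccc(F)cc1`. Its C2 carries four partners: one hydrogen, a para-fluorophenyl group, O6 and the vinyl group made up of C1 and C8. C2 is a stereocentre, drawn with one defined configuration. O6 links C2 to C9. C9 carries a trifluoromethyl group and a double bond to N7, and N7 bears one hydrogen. C8 is the methylene end of the vinyl group, with two hydrogens on it and a double bond to C1.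

On the right stands the amide `[O:6]=[C:9]([NH:7][CH2:8]/[CH:1]=[CH:2]/c1ccc(F)cc1)C(F)(F)F`, a trifluoroacetamide whose nitrogen N7 carries one hydrogen and the methylene carbon C8. C8 is joined to C1 by a single bond, and C1 is joined to C2 by a double bond drawn trans. C2 has the para-fluorophenyl group and one hydrogen on it, and the stereocentre of the left side is gone. O6 is bonded to C9 alone.

Beyond the new N7-C8 and the lost O6-C2, four drawn bonds change their order. C9-O6 rises to a double bond, and N7-C9 drops to a single bond. C1-C8 drops to a single bond, and C2-C1 rises to a double bond.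

Both levels are run on one set of geometries, from B3LYP-D3(BJ)/def2-SVP; all energies are electronic energies in the gas phase; by reaction energy is meant the difference between the reactant and the product, each at its lowest located minimum. From B3LYP-D3(BJ)/def2-SVP to B3LYP-D3(BJ)/def2-TZVP this step's reaction energy goes from -23.0 kcal/mol to -21.3 kcal/mol; that is a shift of +1.7 kcal/mol. For this class (279 counted steps), the median shift is +1.6 kcal/mol, with eight of ten between +0.6 kcal/mol and +2.5 kcal/mol; this step, one of those counted, lies inside that span. On a further step of the class, the reaction energy at B3LYP-D3(BJ)/def2-TZVP is estimated as the one at B3LYP-D3(BJ)/def2-SVP plus 1.6 kcal/mol; the margin is 1.0 kcal/mol, that span's farthest reach from its median; such a margin covers the move from one level to the other and says nothing of the error left at the second. For this step the rule yields -23.0 kcal/mol plus 1.6 kcal/mol, that is -21.4 kcal/mol; the calculation at B3LYP-D3(BJ)/def2-TZVP has -21.3 kcal/mol; 0.1 kcal/mol apart, inside the margin.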